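Look at the reaction as drawn, and at the groups that sit on and next to its reacting atoms: `C/[C:1]([CH3:8])=[C:5](\c1ccccc1F)[CH:7]=[O:2]>>C[C:1](=[CH2:8])/[C:5](c1ccccc1F)=[CH:7]\[OH:2]`.

The step drawn here, read from left to right, is a [1,5] sigmatropic shift of hydrogen from a methyl group, cis to the carbonyl group, to the oxygen of an enone or enal, giving a dienol.

What do you see on the left, in `C[C:1]([CH3:8])=[C:5]([CH:7]=[O:2])c1ccccc1F`? You see an aldehyde: its carbon, C7, is double-bonded to O2 and single-bonded to C5. C5 carries an ortho-fluorophenyl group and is double-bonded to C1. C1 carries two methyl groups, and the carbon of one of them, C8, holds the named hydrogen H8. O2 has no hydrogen on this side.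

And on the right, in `[CH2:8]=[C:1](C)/[C:5](=[CH:7]\[OH:2])c1ccccc1F`? You see a dienol. C1 now bears a methyl group and the methylene end C8. C5 bears the ortho-fluorophenyl group and stands between C1 and C7. C7 bears the hydroxyl group, with the former H8 on O2.

Which bonds are new, and which are gone? H8-O2 forms and H8-C8 breaks. What happens to the carbon skeleton and the oxygen? C8-C1 rises to a double bond, and so does C5-C7. C1-C5 drops to a single bond, and C7-O2 drops to a single bond.

Reaction energies are differences between the reactant and the product, each at its lowest located minimum; one set of geometries, optimised at B3LYP-D3(BJ)/def2-SVP, serves both levels; the energies are electronic, in the gas phase.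

This step's reaction energy is 6.5 kcal/mol at M06-2X/def2-TZVP and 8.3 kcal/mol at ωB97M-V/def2-TZVP: the reaction energy shifts by +1.8 kcal/mol.

For this class (153 counted steps), the median shift is +1.8 kcal/mol and eight of ten fall between +1.5 kcal/mol and +2.0 kcal/mol; this step is among those counted and lies inside that span.

On a further step of the class, the reaction energy at ωB97M-V/def2-TZVP is estimated as the one at M06-2X/def2-TZVP plus 1.8 kcal/mol; 0.3 kcal/mol is the margin, as far as that span reaches from the median; the margin is on the shift between the two levels alone, not on how accurate either level is.

Worked on this step, 6.5 kcal/mol plus 1.8 kcal/mol makes 8.3 kcal/mol: the value at ωB97M-V/def2-TZVP, to the tenth.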